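Which bonds are lost, which gain order, and what stands on each side of the step `C1CC([C:4]2(C3CCC3)[N:6]=[N:5][CH2:9][S:7]2)C1>>C1CC([C-:4](C2CCC2)[S+:7]=[CH2:9])C1.[N:6]#[N:5]`? Two cyclobutyl groups sit on C4, which is bonded to N6 in the ring, and C9, next to N5, is a methylene carbon with two hydrogens. As drawn, from left to right, this step is a loss of dinitrogen from a 2,5-dihydro-1,3,4-thiadiazole to a reactive thiocarbonyl ylide, which goes on to a thiirane in the Barton-Kellogg olefination. The reactant, `C1CC([C:4]2(C3CCC3)[N:6]=[N:5][CH2:9][S:7]2)C1`, is one neutral molecule whose five-membered ring runs through C4, N6, N5, C9 and S7, with a double bond between N5 and N6. The product side holds two molecules: the ylide `[CH2:9]=[S+:7][C-:4](C1CCC1)C1CCC1` and dinitrogen, `[N:6]#[N:5]`. Two bonds break, C9-N5 and N6-C4, and these are the two links that tie the nitrogen pair to the rest of the ring. No bond joins two atoms on the product side that were apart in the reactant. N5-N6 rises to a triple bond, and the pair stands as a separate molecule. C9-S7 rises to a double bond, and C9 is now a methylene end on sulfur. The ring is open on the product side, with C4, S7 and C9 in a chain. As drawn, S7 bears a formal positive charge and C4 a formal negative charge, where the reactant has no formal charges at all; the ylide is neutral overall. The class is one in which one molecule becomes two; both reaction energies are taken between the separate, relaxed molecules of the two sides, the reactant side's energy being taken off the product side's; the geometries, the harmonic frequencies and the energies all come from one level, B3LYP-D3(BJ)/def2-SVP in the gas phase; each species counts as an ideal gas at 1 atm, 298.15 K. The electronic reaction energy of this step, 15.7 kcal/mol, becomes -0.4 kcal/mol in free energy: the correction amounts to -16.1 kcal/mol. The entropy term alone comes to -12.6 kcal/mol: two molecules move and turn freely where one did, and what was vibration is now free motion; the remaining -3.5 kcal/mol of the correction comes from zero-point energy and thermal enthalpy. Over all 8,144 computed steps in which one molecule becomes two, whatever their class, none larger than 24 non-hydrogen atoms, the middle one of the corrections is -15.1 kcal/mol; four in five stay between -17.1 kcal/mol and -13.3 kcal/mol; for a step whose class is not counted, that gives: electronic reaction energy less 15.1 kcal/mol, margin 2.0 kcal/mol. That margin comes from the steps counted, most of which lose a small molecule, and does not hold for every class: many steps that split a molecule take off about 18 kcal/mol. Set apart as this class, 31 counted steps show a median correction of -15.2 kcal/mol, with -16.4 kcal/mol to -14.6 kcal/mol for four in five; this step lies inside that range. Knowing the class sharpens the estimate: take 15.2 kcal/mol off the electronic reaction energy of a further step to reach the one in free energy, margin 1.2 kcal/mol (how far that range reaches from its median); neither margin says how accurate a reaction energy is at this level: each measures the spread of the correction. For this step the count of molecules alone leads to 0.6 kcal/mol, the calculation to -0.4 kcal/mol: a gap of 1.0 kcal/mol, inside the count's margin of 2.0 kcal/mol. By the class's rule the estimate is 15.7 kcal/mol less 15.2 kcal/mol, or 0.5 kcal/mol: a gap of 0.9 kcal/mol to the computed -0.4 kcal/mol, inside that rule's margin of 1.2 kcal/mol; on this step the class's rule is the closer of the two. B3LYP-D3(BJ)/def2-SVP puts this step's electronic reaction energy too high: on the same geometries ωB97M-V/def2-TZVP gives +9.5 kcal/mol.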